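The forecaster saw the drawn structures and the bonds that change, and it saw no number from the calculation. The reaction as drawn is `c1cc([N+]([O-])=O)cc2c1SC(C)(C)CN2C([CH2:4][Cl:8])=O.O=C(C)N[C@@H](C[S-:7])C(NC)=O>>[S:7](C[C@H](NC(=O)C)C(NC)=O)[CH2:4]C(=O)N1c2cc(ccc2SC(C)(C)C1)[N+](=O)[O-].[Cl-:8]`. The drawing shows a displacement of chloride from a chloroacetamide by a thiolate. In the substrate C4 carries Cl8 and stands next to the carbonyl carbon, while S7 of the cysteine thiolate carries the negative charge. Two bonds change: C4-S7 forms and C4-Cl8 breaks.

The forecaster reasoned that the step should be strongly exothermic. It reasoned that S7 would be held by amide hydrogens of the cysteine fragment and by the methylene hydrogens of the substrate. It expected part of this hold to be given up as charge moved onto the departing chloride, so the barrier should stay above zero. The forecaster argued that the low-lying acceptor orbital of the adjacent carbonyl would mix with the breaking bond and lower the barrier. It reasoned that the nitroaryl ring would compete for the lone pair of the amide nitrogen, and it thought that this would keep the carbonyl electrophilic. It expected the methylene carbon to be open to attack. The forecaster expected a somewhat early transition state because the step should be exothermic. The breaking bond should be stretched moderately from its usual length, and the forming bond should remain long beside its length in the product thioether.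

The coordinates and energies were computed with OrbMol v2 (a neural network potential). The zero is the complex of both partners, with gas-phase electronic energy, unless said otherwise. The calculation gives a barrier of 4.8 kcal/mol. The blind guess of 11.0 kcal/mol for the barrier came out 6.2 kcal/mol too high. The path was traced from one starting conformer.

The geometry around the reacting carbon comes next, and the optimised saddle point has an angle S7-C4-Cl8 of 175° at the saddle. Wiberg bond orders and charges are those of GFN2-xTB. The two changing bonds appear there with a C4-S7 bond order of 0.33 in the transition state and a C4-Cl8 bond order of 0.52.

The lengths complete the picture of the bond to chlorine, with C4-Cl8 measuring 1.84 Å at the reactant end of the path and C4-Cl8 at 2.16 Å at the saddle point. The guess of 2.20 Å for C4-Cl8 ended up 0.04 Å too long. For the bond to sulfur, the optimised structures show C4-S7 of length 1.81 Å at the path's end and C4-S7 at 2.47 Å at the transition state. The guess of 2.52 Å for C4-S7 came out 0.05 Å too long. The potential stands in for ωB97M-V in def2-TZVPD.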